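A: Here is the problem. Take the rearrangement `C[C:4](C#N)([N:5]=[C:8]=N)[NH:2]O>>[H]/N=[C:8](/[N:5]=[C:4](/C)C#N)[NH:2]O`, a single molecule on each side. Unless something else is named, an energy here is an electronic energy at B3LYP-D3/TZVP in the gas phase, and a barrier is counted from the reactant as the data set optimised it on its own. Bond orders and charges are ours, at B3LYP-D3(BJ)/def2-SVP on the geometries of the RGD1 data set; the energies are that set's own, at B3LYP-D3/TZVP; the set assigned the saddle point to this reaction with a trained classifier, and it reports no path followed from it at a DFT level. How high is the barrier, and where does the transition state stand between reactant and product?

B: Read the structures with me. What is bonded to C4 in the reactant?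

A: Four groups: a methyl group, a cyano group, the hydroxylamino nitrogen N2, and N5. N5 is doubly bonded to C8, and C8 carries a second double bond to a terminal nitrogen. In the product N2 sits on C8, and C4 keeps only the methyl group, the cyano group and N5.

B: So which bonds change as drawn?

A: N2-C8 forms and N2-C4 breaks. C8-N5 drops to a single bond, and C4-N5 rises to a double bond. The hydroxylamino group is exchanged between two carbons that share N5.

B: Then what ring do the reacting atoms make at the saddle point?

A: N2, C4, N5 and C8, a ring of four atoms.

B: How does N2 sit between its two carbons there?

A: N2-C8 at the transition state, 1.61 Å, is shorter than N2-C4, 1.84 Å.

B: Lengths of a forming and a breaking bond are one measure. What do the bond orders say?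

A: A word on definitions: bond orders are Wiberg bond orders in the IAO basis and charges are IAO charges, at B3LYP-D3(BJ)/def2-SVP on the data set's geometries. The calculation gives an N2-C8 bond order of 0.74 at the transition state and an N2-C4 bond order of 0.56.

B: And as shares of each bond's own change?

A: On how far each has come: N2-C8 has made 68% of its change in bond order, and N2-C4 has made 43% of its change in bond order.

B: What of the two bonds to N5 in the ring?

A: The calculation gives a C8-N5 bond order of 1.32 and a C4-N5 bond order of 1.22.

B: Where does that place the saddle point as a whole?

A: On the average: the two forming and breaking bonds have made 56% of their change in bond order on average. In the calculation's classification, this is a central transition state.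

B: Now the height. What does the climb come out as?

A: The calculation gives a 43.7 kcal/mol barrier in electronic energy at B3LYP-D3/TZVP in the gas phase (above the reactant as the data set optimised it on its own).

B: How do the two sides compare in energy?

A: The calculation gives a reaction energy in electronic energy at B3LYP-D3/TZVP in the gas phase (between the molecules of the two sides, each as the data set optimised it on its own) that comes to -3.7 kcal/mol.

B: And the way back?

A: For the back reaction the calculation gives a reverse barrier in electronic energy at B3LYP-D3/TZVP in the gas phase (above the product as the data set optimised it on its own) that comes to 47.4 kcal/mol.

Answer: a barrier of 43.7 kcal/mol in electronic energy at B3LYP-D3/TZVP in the gas phase (above the reactant as the data set optimised it on its own); a central transition state.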